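Start with the drawing: `C(C(=O)N/N=C1\C(N(c2c1cccc2)C[CH:8]=[CH2:2])=O)(=O)Nc1cccc(c1)C(O)=O.c1c(ccc(F)c1)[C:4]#[N+:9][O-:7]>>c1cc(ccc1[C:4]1[CH2:2][C@@H:8]([O:7][N:9]=1)CN1C(=O)/C(=N\NC(C(Nc2cc(ccc2)C(O)=O)=O)=O)c2ccccc21)F`. On the left sits the substrate, a five-membered lactam fused to a benzene ring. Its ring nitrogen carries an allyl group, with C8 as the inner alkene carbon and C2 as the terminal one. The long chain on the other side of the lactam ends in a benzene ring bearing a carboxylic acid. Beside it stands the fluorophenyl nitrile oxide, where C4 carries the fluorinated ring and is triple-bonded to N9, and N9 is bonded to O7. On the right, two bonds form, C2-C4 and C8-O7. C2-C8 falls to a single bond, and C4 and N9 are joined by a double bond in the product. The product holds a new five-membered ring, and that ring hangs from the lactam nitrogen by a methylene group.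

In kind, the step is a cycloaddition of a nitrile oxide to a terminal alkene.

A chemist wants three things from this drawing: the height of the barrier and the length of each new bond at the saddle point. The forecaster saw the structures, the bonds that change, the method and the questions, but no number. The forecaster reasoned that both new bonds would form in one step and that they would differ in length. The forecaster thought the largest orbital overlap would lie between C4 and the open terminal carbon C2, so C2-C4 should be the shorter of the two. The forecaster expected the oxygen end to meet the substituted carbon C8, so C8-O7 should be noticeably longer. For the barrier, the forecaster judged the alkene unactivated. The forecaster judged the nitrile oxide a high-energy dipole, and it judged the reaction very exothermic. The forecaster also reasoned that the large substrate could offer attractive contacts to the fluorophenyl ring and the nitrile oxide oxygen. The forecaster expected these contacts to pull the barrier below that of a simple alkene.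

Now the calculation. The source of geometries and energies is OrbMol v2, a neural network potential. The potential stands in for ωB97M-V/def2-TZVPD. A small network trained on similar steps at the potential's target DFT level corrected geometries and energies alike. The zero is the separated molecules, with gas-phase electronic energy.

The two reactants face a barrier that comes to 7.5 kcal/mol. The blind guess of 9.0 kcal/mol for the barrier lay 1.5 kcal/mol too high. The overall balance of the reaction comes to a -52.6 kcal/mol reaction energy between the separated, relaxed molecules of the two sides. The path was traced from one starting conformer.

How far have the bonds come at the transition state? Charges and Wiberg bond orders were taken from GFN2-xTB. The two new contacts show a C2-C4 bond order of 0.28 in the transition structure and a C8-O7 bond order of 0.21. The alkene carbons show a C2-C8 bond order of 1.67. The nitrile oxide unit shows a C4-N9 bond order of 2.05 and an N9-O7 bond order of 1.39. Charge moves between the reactants as well: the substrate has given up electron density at the saddle point, and the fluorophenyl nitrile oxide has taken up electron density at the saddle point.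

Now the lengths. The finished ring has C2-C4 at 1.51 Å at the product end and C8-O7 measuring 1.44 Å at the product end. The optimised saddle point shows a C2-C4 length of 2.17 Å at the saddle, and the forecast of 2.25 Å for C2-C4 lay 0.08 Å too long. The carbon-oxygen contact shows C8-O7 at 2.23 Å at the saddle point; the guess of 2.40 Å for C8-O7 proved 0.17 Å too long.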